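The forecaster could see the two structures, the bonds that change, the level, the medium and the question. It could see no number of the calculation, so everything in its reasoning starts from the drawing, and these notes start there as well.

The reaction as drawn runs `[CH2:4]=[NH+:7][CH2-:9].COC(OC)[C:2](C)=[CH2:6]>>COC(OC)[C@@:2]1(C)[CH2:9][NH:7][CH2:4][CH2:6]1`. As drawn, from left to right, this step is a 1,3-dipolar cycloaddition of an azomethine ylide to an alkene. Partner A is `[CH2:4]=[NH+:7][CH2-:9]`, which bears C4, N7 and C9, and partner B is `[CH2:6]=[C:2](C)C(OC)OC`, which bears C2 and C6.

Reading the drawing: C4 is double-bonded to N7, N7 bears the positive charge and one hydrogen, and C9 on its other side bears the negative charge. C4 and C9 each hold two hydrogens. On partner B, C6 is a methylene end, and C2 carries a methyl group and a dimethoxymethyl group. The acetal carbon and its two methoxy groups take no part in the bond changes. Two bonds form, C4-C6 and C9-C2, and the product is a neutral five-membered ring of C2, C9, N7, C4 and C6. In the drawing C4-N7 drops to a single bond and C6-C2 drops to a single bond, while N7-C9 is drawn single on both sides of the arrow. C2 ends up bonded to four carbons.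

The forecaster reasoned that partner A would be a high-lying dipole because it carries only hydrogen on its carbons and on nitrogen. A small frontier-orbital gap toward the alkene should then keep the barrier down. The forecaster thought that the substituents on C2 would push the barrier up somewhat above that of a bare alkene. C6 should be the open end of the alkene, and C2 would be the substituted end. The forecaster reasoned that C4 would come close to C6, and it expected C4-C6 to be clearly shorter than C9-C2 at the transition state. C9-C2 should stay long because C9 would have to reach over the substituted carbon. The forecaster expected a strongly exothermic step because two sigma bonds would form from a reactive dipole. It concluded that the transition state would lie early with both forming bonds still long.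

Now the calculation, and the geometry comes up for review at once. How far apart are the reacting carbons at the saddle point? On the methylene side the optimised structure has C4-C6 at 2.56 Å at the transition state. The forecast of 2.20 Å for C4-C6 proved 0.36 Å too short. On the substituted side the same structure has C9-C2 at 2.51 Å. The forecast of 2.60 Å for C9-C2 proved 0.09 Å too long, which counts as a hit. C9-C2 at the transition state, 2.51 Å, is shorter than C4-C6, 2.56 Å. The ring in the product has C4-C6 at 1.55 Å at the product end of the path and C9-C2 at 1.56 Å.

A convention for what comes next: by bond order is meant the Wiberg bond order in the IAO basis, by charge the IAO charge, at B3LYP-D3(BJ)/def2-SVP. How far has each bond come at the saddle point? The two new bonds carry C4-C6 with a bond order of 0.22 at the transition state and C9-C2 with a bond order of 0.20. Inside the partners the calculation has C4-N7 with a bond order of 1.36, N7-C9 with a bond order of 1.37 and C6-C2 with a bond order of 1.68. Along the path the bonds change in one stage, and along the path C4-C6 and C9-C2 change together. C4-C6 has made 23% of its change in bond order at the transition state, and C9-C2 has made 21% of its change in bond order. The two forming bonds have made 22% of their change in bond order on average. The blind forecast that the transition state would be early holds: this is an early transition state.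

Where does the charge sit? On partner A the path starts with C4 with a charge of -0.40 e at the reactant end of the path and C9 with a charge of -0.39 e. The saddle point has C4 with a charge of -0.31 e at the transition state and C9 with a charge of -0.29 e. Partner B starts with C6 with a charge of -0.29 e at the reactant end of the path and C2 with a charge of 0.01 e. Its atoms then stand at C6 with a charge of -0.33 e at the transition state and C2 with a charge of -0.03 e.

Next the frontier orbitals. Partner A offers the HOMO of partner A at -4.3 eV at B3LYP-D3(BJ)/def2-SVP and the LUMO of partner A at 0.1 eV at B3LYP-D3(BJ)/def2-SVP. Partner B has the HOMO of partner B at -6.8 eV at B3LYP-D3(BJ)/def2-SVP and the LUMO of partner B at 0.3 eV at B3LYP-D3(BJ)/def2-SVP. The gap from the HOMO of partner A to the LUMO of partner B at B3LYP-D3(BJ)/def2-SVP, 4.7 eV, is smaller than the gap from the HOMO of partner B to the LUMO of partner A at B3LYP-D3(BJ)/def2-SVP, 6.9 eV.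

Energies now. The level is ωB97M-V/def2-TZVP//B3LYP-D3(BJ)/def2-SVP in the gas phase, the energies are given in electronic energy and a barrier is counted from the separated molecules, unless something else is named. The path computed for this step runs through the exo saddle point. What does bending the partners into place cost? The electronic distortion energy of partner B at B3LYP-D3(BJ)/def2-SVP in the gas phase, 8.0 kcal/mol, is larger than that of partner A, 4.8 kcal/mol. Against that cost the calculation has an electronic interaction energy of -15.8 kcal/mol between the two distorted partners at the transition state at B3LYP-D3(BJ)/def2-SVP in the gas phase. For the step as a whole the computed figure is a -73.1 kcal/mol reaction energy between the separate, relaxed molecules of the two sides, in electronic energy at ωB97M-V/def2-TZVP//B3LYP-D3(BJ)/def2-SVP in the gas phase.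

How high is the saddle point? One computed figure is a barrier that comes to 2.2 kcal/mol above the separated molecules, in electronic energy at ωB97X-D/def2-TZVP//B3LYP-D3(BJ)/def2-SVP in the gas phase. The path also shows a barrier that comes to 6.2 kcal/mol above the complex of the two partners, in electronic energy at ωB97M-V/def2-TZVP//B3LYP-D3(BJ)/def2-SVP in the gas phase. Last comes a barrier that comes to 0.4 kcal/mol above the separated molecules, in electronic energy at ωB97M-V/def2-TZVP//B3LYP-D3(BJ)/def2-SVP in the gas phase. The blind forecast of 12.0 kcal/mol for the barrier in electronic energy above the separated molecules at ωB97M-V/def2-TZVP//B3LYP-D3(BJ)/def2-SVP in the gas phase proved 11.6 kcal/mol too high.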